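How far along its path does the saddle point of the step below lie, and where does that place the step among the steps of its class?

At the reactant end of the path, before any bond has started to change, there is a single molecule, and its ring has six members: one sulfur, one oxygen and four carbons. The step as drawn is `O=[S@:9]1[CH2:1][CH:4]=[CH:5][C@H:7](c2ccoc2)[O:3]1>>O=[S:9]=[O:3].c1cc(/[CH:7]=[CH:5]\[CH:4]=[CH2:1])co1`. As drawn, from left to right, this step is a retro-hetero-Diels-Alder loss of sulfur dioxide from a sultine to a diene.

Walk round the sultine `O=[S@:9]1[CH2:1][CH:4]=[CH:5][C@H:7](c2ccoc2)[O:3]1` from the sulfur. S9 is bonded to C1 and to O3 within the ring, and it carries a further oxygen, doubly bonded, outside the ring. C1 is a methylene carbon joined to S9 and C4. C4 and C5 are the alkene carbons of the ring, each with one hydrogen, and C4-C5 is the one carbon-carbon double bond of the ring. C7 is joined to C5 and to O3; it bears one hydrogen and a furan ring, attached through a ring carbon that is not bonded to the furan oxygen. O3 links C7 to S9. Both S9 and C7 are drawn as stereocentres.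

Two bonds of the ring break: C1-S9 and C7-O3. The sulfur departs with O3 and its outer oxygen as sulfur dioxide `O=[S:9]=[O:3]`, in which O3-S9 rises to a double bond. The four carbons stay joined as one chain, the diene `[CH2:1]=[CH:4]/[CH:5]=[CH:7]\c1ccoc1`: C1-C4 rises to a double bond, C5-C7 rises to a double bond, and C4-C5 drops to a single bond. No new bond forms between atoms that were apart, and the one molecule becomes two.

Of the two carbons that give up a bond to a ring heteroatom, C7 bears the furan ring and C1 bears hydrogens alone. In the diene, C1 is the methylene end, and C7 is the other end, still carrying its hydrogen and the furan ring, which is drawn alike on both sides. At the saddle point between the two ends of the path, the reacting atoms form a ring of six atoms, and the shape of that transition state is endo.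

Energies are electronic, at B3LYP-D3(BJ)/def2-SVP in the gas phase, counted from the minimum at the reactant end of the path; how far a bond has come means the share made of its change in Wiberg bond order between the path's two ends. 19.7 kcal/mol up to the saddle point, +7.2 kcal/mol from end to end of the path. At the saddle point C1-S9 measures 2.20 Å (bond order 0.45) and C7-O3 measures 2.01 Å (bond order 0.36). On the mean the two breaking bonds have come 55% of their way at the saddle point; the 276 steps of its class computed alike show a median of 55%, eight of ten between 53% and 57%: this step lies inside that span. These steps split at their median reaction energy, +7.3 kcal/mol: the less uphill half has its saddle points at a median of 54%, the other half at 56%: in this class the bonds have come less far at the saddle points of the less uphill steps; this step is of the less uphill half. Three classes computed alike, in the order of their median reaction energies, each with that median and with the median of how far the bonds have come at its saddle points: 376 steps of the kind a retro-Diels-Alder loss of dinitrogen from the bicyclic adduct of an azine and an alkene: -35.3 kcal/mol, 39%; 79 steps of the kind a gas-phase addition of the O-H bond of a single water or alcohol molecule across a carbonyl oxide: -31.0 kcal/mol, 27%; this step's own class, 276 steps: +7.3 kcal/mol, 55%. In this step's class the bonds have come within 2 points of the class's median in eight of ten or more of the steps: so much to allow for on a next step of the class; less far the less uphill that next step is.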